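`C/[CH:4]=[CH:9]/[CH-:7][N+:5](c1ccc(C#N)cc1)=[CH2:2]>>C[C@H:4]1[CH2:2][N:5](c2ccc(C#N)cc2)[CH:7]=[CH:9]1`

`C/[CH:4]=[CH:9]/[CH-:7][N+:5](c1ccc([N+](=O)[O-])cc1)=[CH2:2]>>C[C@@H:4]1[CH2:2][N:5](c2ccc([N+](=O)[O-])cc2)[CH:7]=[CH:9]1`

The two reactions drawn here belong to one class: read from left to right, each is a 1,5-electrocyclisation of a C-vinyl azomethine ylide.

Both reactions share one reacting chain of five atoms, C4, C9, C7, N5 and C2, and in both a methyl group stands on C4 and an aryl ring on N5. Each reactant is an open-chain ylide as drawn: N5 carries a formal positive charge, C7 a formal negative charge, C2 is a methylene end joined to N5 by a double bond, and C9 and C4 are the two carbons of the vinyl unit on C7. In the 4-cyanophenyl member and the 4-nitrophenyl member alike, C2-C4 forms, and this is the one new bond; no bond breaks. C9-C4 drops to a single bond, N5-C2 drops to a single bond, and C7-C9 rises to a double bond. The formal charges on N5 and C7 are gone in the products. Each product holds a five-membered ring with one nitrogen atom in it. In that ring, N5 is bonded to C2 and C7, C4 keeps its methyl group, and the ring's double bond joins C7 and C9. The one group that is changed stands on the aryl ring, at the para carbon, across the ring from the carbon bonded to N5: a cyano group in the 4-cyanophenyl member, a nitro group in the 4-nitrophenyl member. It sits further off from the reacting atoms, on neither an atom of the new bond nor a neighbour of one.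

All barriers here are electronic energies in the gas phase; a barrier means, for both members, the height above the reactant at its lowest located minimum; a gap is called only where it is larger than 1.0 kcal/mol; the energies at both levels rest on the geometries optimised at B3LYP-D3(BJ)/def2-SVP.

The barriers at B3LYP/def2-SVP are 9.7 kcal/mol for the 4-cyanophenyl member and 8.3 kcal/mol for the 4-nitrophenyl member; the 4-nitrophenyl member's is the lower by 1.4 kcal/mol.

The 4-cyanophenyl member comes to a barrier of 8.4 kcal/mol at B3LYP-D3(BJ)/def2-SVP, the 4-nitrophenyl member to one of 7.6 kcal/mol; the gap, 0.8 kcal/mol, is too close to call.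

Between B3LYP/def2-SVP and B3LYP-D3(BJ)/def2-SVP the two barriers move by -1.3 kcal/mol (the 4-cyanophenyl member) and -0.7 kcal/mol (the 4-nitrophenyl member); with its sign, as the 4-nitrophenyl member's barrier less the 4-cyanophenyl member's, the gap reads -1.4 kcal/mol and then -0.8 kcal/mol: a move of 0.6 kcal/mol.

Among 141 counted pairs that 99 reactions of the class form, a single barrier moves by a median of 0.3 kcal/mol, the gap of a pair by a median of 0.1 kcal/mol, signs left aside; eight of ten gaps stay within 0.6 kcal/mol; where the gap is called at B3LYP/def2-SVP, in 76 pairs, the order holds at B3LYP-D3(BJ)/def2-SVP in 69, turns in none and is too close to call in 7; this pair is among those counted.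

With a further pair of the class in view, the estimate of the gap at B3LYP-D3(BJ)/def2-SVP is the gap at B3LYP/def2-SVP, to within 0.6 kcal/mol in eight cases of ten; a barrier by itself moves by 0.3 kcal/mol in the median, at least twice as far as a gap (0.1 kcal/mol); the 0.6 kcal/mol comes from the spread of the gaps' moves and says nothing of the error of either level.

Here the gap moves by 0.6 kcal/mol, which is within the allowance of 0.6 kcal/mol; the 4-nitrophenyl member has the lower barrier at B3LYP/def2-SVP; at B3LYP-D3(BJ)/def2-SVP the two are too close to call.

How often such an estimate holds was counted on some computed cases of the class; for further cases it may hold less often.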